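Start with what the forecaster had to go on: the two structures, the bonds that change, the level and the medium. It had no energy, no distance and no orbital from the calculation.

The step as drawn is `COC(=O)C[N+:4](=[CH2:8])[O-:5].CCOC(=O)[C:2]#[CH:1]>>CCOC(=O)[C:2]1=[CH:1][O:5][N:4](CC(=O)OC)[CH2:8]1`. As drawn, from left to right, this step is a 1,3-dipolar cycloaddition of a nitrone to an alkyne. Partner A is `[CH2:8]=[N+:4]([O-:5])CC(=O)OC`, which bears N4, O5 and C8, and partner B is `[CH:1]#[C:2]C(=O)OCC`, which bears C1 and C2.

Read the drawing as a bench chemist would. In partner A, N4 carries a formal plus charge, a double bond to the methylene carbon C8, the oxygen O5 with a formal minus charge, and a side chain ending in a methyl ester. In partner B the triple bond runs from C1, which holds the one alkyne hydrogen, to C2, which holds the ethyl ester. Two bonds form: C8 joins C2, and O5 joins C1. That closes a ring of five atoms: C2, C1, O5, N4 and C8. C8-N4 drops to a single bond, and C2-C1 is the double bond of the new ring, with the ester still on C2 and the hydrogen still on C1. The formal charges are gone from the product. What the drawing cannot say is how high the climb to that ring is, how long the two new bonds are at the top, or where on the path the top sits.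

The forecaster reasoned from the frontier orbitals. It reasoned, mistakenly, that the highest filled orbital of partner A would be largest on C8, when in a nitrone it is largest on the oxygen. It expected the lowest empty orbital of partner B to be largest on C1. The forecaster concluded that joining C8 to C2 would be the less favoured way round, and it expected a barrier raised by that supposed mismatch. It thought the ester would help by lowering the orbital energy of the alkyne. The forecaster guessed a figure for the barrier on those grounds. On that mistaken view of the nitrone, C8 should push the harder of the two ends, so the forecaster expected C8-C2 to be the shorter forming bond. It expected O5-C1 to be the longer one, and it guessed a length for each. The forecaster argued from the same mistake that the oxygen, in fact the nitrone's nucleophilic end, would be a poor nucleophile toward C1, and it added that the alkyne would have to bend a good deal. It judged that the transition state would be central.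

Now the calculation. The saddle point carries a single imaginary frequency of 385i cm-1. Of the stretching of the two forming bonds in the imaginary mode, C8-C2 makes up 59%.

Take C8-C2, the bond from the methylene end of partner A to the ester-bearing carbon of partner B. In the finished ring the calculation has C8-C2 measuring 1.51 Å at the product end of the path, and the saddle point has C8-C2 measuring 2.29 Å at the transition state. The forecast of 2.15 Å for C8-C2 turned out 0.14 Å too short, which counts as a hit.

The other new bond joins the oxygen to the alkyne carbon that holds the hydrogen. Here the optimised structures give O5-C1 measuring 1.34 Å at the product end of the path, and the saddle point has O5-C1 measuring 1.99 Å at the transition state. The forecast of 2.35 Å for O5-C1 turned out 0.36 Å too long. The guess that C8-C2 would be the shorter forming bond does not hold: O5-C1 is the shorter at the transition state.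

Lengths are one ruler and bond orders are another. Bond orders are Wiberg bond orders in the IAO basis and charges are IAO charges, at B3LYP-D3(BJ)/def2-SVP. The two new bonds show a C8-C2 bond order of 0.28 at the transition state and an O5-C1 bond order of 0.37. Of the bonds present in the reactants, the saddle point shows a C8-N4 bond order of 1.45, a C2-C1 bond order of 2.43 and an N4-O5 bond order of 1.21. C8-C2 has covered 27% of the way to its product bond order, and O5-C1 has covered 32% of the way to its product bond order. On average the two forming bonds stand at 29% of their change in bond order. O5-C1 and C8-C2 are about equally far along at the transition state, with a synchronicity of 0.92 at the transition state. Along the path the bonds change in one stage. On where the saddle point sits along the path: the blind forecast that the transition state would be central does not hold: the transition state is early.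

Next, the orbitals of the separate molecules. Partner A has the HOMO of partner A at -6.1 eV at B3LYP-D3(BJ)/def2-SVP and the LUMO of partner A at -0.7 eV at B3LYP-D3(BJ)/def2-SVP. Partner B has the HOMO of partner B at -7.8 eV at B3LYP-D3(BJ)/def2-SVP and the LUMO of partner B at -1.4 eV at B3LYP-D3(BJ)/def2-SVP. The gap from the HOMO of partner B to the LUMO of partner A at B3LYP-D3(BJ)/def2-SVP, 7.1 eV, is larger than the gap from the HOMO of partner A to the LUMO of partner B at B3LYP-D3(BJ)/def2-SVP, 4.7 eV.

That leaves the energy. Unless something else is named, an energy here is an electronic energy at ωB97M-V/def2-TZVP on geometries from B3LYP-D3(BJ)/def2-SVP in the gas phase and a barrier is counted from the separated molecules. Across the step the calculation gives a -62.1 kcal/mol reaction energy in electronic energy between the separate, relaxed molecules of the two sides at ωB97M-V/def2-TZVP//B3LYP-D3(BJ)/def2-SVP in the gas phase. For the climb to the saddle point, on the geometries optimised at B3LYP-D3(BJ)/def2-SVP, the saddle point's and those of the minima on both sides, the barrier in electronic energy above the separated molecules in the gas phase comes to 4.3 kcal/mol at M06-2X/6-311+G(d,p), 6.0 kcal/mol at M06-2X/def2-TZVP and 5.1 kcal/mol at ωB97M-V/def2-TZVP. The blind forecast of 14.0 kcal/mol for the barrier in electronic energy above the separated molecules at ωB97M-V/def2-TZVP//B3LYP-D3(BJ)/def2-SVP in the gas phase turned out 8.9 kcal/mol too high.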